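The forecaster could see the drawn structures and the bonds that change, and it saw no number from the calculation. The height of the barrier, the bond lengths at the transition state and the look of that transition state were hidden from it. The step as drawn is `FC(F)(F)c1cc[c:5]([S@+:1]([CH2-:4])[CH2:8][CH3:2])cc1>>FC(F)(F)c1cc[c:5]([S:1][CH3:4])cc1.[CH2:8]=[CH2:2]`. Read it the way you would read any scheme on a whiteboard. S1 carries three groups: the aryl ring through C5, the ylide carbon C4, and an ethyl chain through C8. The ring has a trifluoromethyl group para to the sulfur. S1 bears a formal plus charge and C4 a formal minus charge. H2 sits on C2, the end carbon of the chain. On the right-hand side H2 has moved to C4, which is now a methyl carbon, and C8-S1 is lost. H2-C4 forms, H2-C2 breaks and C8-S1 breaks, while C2-C8 rises to a double bond. Ethylene leaves, and the sulfur keeps the ring and the methyl group.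

The step drawn here, read from left to right, is an alpha',beta elimination of a free sulfonium ylide over five centres, the ylide carbon taking the beta hydrogen, giving an alkene and a sulfide.

The forecaster pictured C4 acting as a strong internal base. It reasoned that the hydrogen should be close at hand for that base. The forecaster argued that the sulfur should be an excellent leaving group. It thought that losing the formal charges would release a lot of energy. The trifluoromethyl group was thought to make the ylide a somewhat weaker base and push the barrier up. The forecaster judged the barrier by weighing these pulls against each other. The forecaster reasoned that a clearly exothermic step should not pass through a late transition state. It reasoned that a hydrogen moving to a carbon base should stand roughly midway. The forecaster concluded that the transition state would be central. The forecaster expected C8-S1 to be stretched past a normal single bond yet still in place. It expected H2-C4 to be partly made.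

Now to what the calculation has. What follows is electronic energy at ωB97M-V/def2-TZVP on geometries from B3LYP-D3(BJ)/def2-SVP in the gas phase, with each barrier counted from the reactant at its lowest located minimum, wherever nothing else is named. The question a synthetic chemist asks straight away is how hard this step is to get over. The calculation gives a barrier that comes to 20.6 kcal/mol in electronic energy above the reactant at its lowest located minimum at ωB97M-V/def2-TZVP//B3LYP-D3(BJ)/def2-SVP in the gas phase. The blind forecast of 23.0 kcal/mol for the barrier in electronic energy above the reactant at its lowest located minimum at ωB97M-V/def2-TZVP//B3LYP-D3(BJ)/def2-SVP in the gas phase came out 2.4 kcal/mol too high. For the whole step there is a reaction energy that comes to -27.3 kcal/mol in electronic energy between the separate, relaxed molecules of the two sides at ωB97M-V/def2-TZVP//B3LYP-D3(BJ)/def2-SVP in the gas phase.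

Next comes the structure at the top of the climb. By bond order is meant the Wiberg bond order in the IAO basis, by charge the IAO charge, at B3LYP-D3(BJ)/def2-SVP. That structure has a single imaginary frequency of 437i cm-1. H2-C4 makes up 75% of the stretching of the three forming and breaking bonds in the imaginary mode, H2-C2 makes up 15% of the stretching of the three forming and breaking bonds in the imaginary mode and C8-S1 makes up 10% of the stretching of the three forming and breaking bonds in the imaginary mode. Looking down the chain, the optimised structure shows an angle H2-C2-C8-S1 of 3° at the transition state.

Take the bond to sulfur. Here we have C8-S1 measuring 1.86 Å at the reactant end of the path and C8-S1 measuring 2.30 Å at the transition state. The forecast of 2.25 Å for C8-S1 came out 0.05 Å too short, which counts as a hit. Now the bond that the ylide carbon is making to the hydrogen. Compare H2-C4 measuring 1.10 Å at the product end of the path with H2-C4 measuring 1.74 Å at the transition state. The forecast of 1.45 Å for H2-C4 came out 0.29 Å too short. The old bond to the hydrogen shows H2-C2 measuring 1.10 Å at the reactant end of the path and H2-C2 measuring 1.21 Å at the transition state. H2-C2 at the transition state, 1.21 Å, is shorter than H2-C4, 1.74 Å.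

Lengths are one view of the structure, and bond orders are the other. The computed structure carries an H2-C4 bond order of 0.25 at the transition state, an H2-C2 bond order of 0.70 and a C8-S1 bond order of 0.45. The bond order of C8-S1 at the transition state, 0.45, is smaller than that of H2-C2, 0.70. Alongside these stand a C2-C8 bond order of 1.25 at the transition state and an S1-C5 bond order of 1.00. At the sulfur we find a charge of 0.75 e on S1 at the reactant end of the path and a charge of 0.51 e on S1 at the transition state. At the ylide carbon we find a charge of -0.81 e on C4 at the reactant end of the path and a charge of -0.65 e on C4 at the transition state.

How far has each bond come? H2-C4 stands at 26% of its change in bond order, H2-C2 stands at 27% of its change in bond order and C8-S1 stands at 48% of its change in bond order. Along the path H2-C2 and H2-C4 change together, and along the path the bonds change in one stage. The step has a synchronicity of 0.79 at the transition state. On average the three forming and breaking bonds stand at 34% of their change in bond order at the transition state. The blind forecast that the transition state would be central does not hold: this is an early transition state.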